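Look at what sits on the reacting atoms of `C[C:6]([O:4][C@@H:3](c1cccc(C#N)c1)[CH:9]=[CH2:8])=[CH2:7]`. C3 carries the oxygen O4, the vinyl carbon C9 and a benzene ring with a cyano group in the meta position. C6 carries a methyl group and the methylene end C7, and O4 links C6 to C3. The whole step is `C[C:6]([O:4][C@@H:3](c1cccc(C#N)c1)[CH:9]=[CH2:8])=[CH2:7]>>C[C:6](=[O:4])[CH2:7][CH2:8]/[CH:9]=[CH:3]\c1cccc(C#N)c1`.

As drawn, from left to right, this step is a Claisen-type [3,3]-sigmatropic rearrangement of an allyl vinyl or allyl aryl ether, sulfide or amine.

So what must change? C7-C8 forms and O4-C3 breaks. C6-O4 rises to a double bond, C3-C9 rises to a double bond, and both C7-C6 and C9-C8 drop to a single bond. At the saddle point the reacting atoms form a ring of six atoms, laid out as a boat.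

What would you estimate from these structures? The forecaster reasoned that the carbon-oxygen bond would loosen ahead of the new bond forming and leave positive character at C3. The aryl group there should ease the barrier, and the cyano group should trim that benefit. The methyl group on C6 should help slightly. The forecaster argued that overlap across the ring would be poorer in a boat than in a chair, so the boat should cost extra. The forecaster judged that swapping a carbon-oxygen single bond and a carbon-carbon double bond for a carbonyl and a carbon-carbon single bond would release much energy. Conjugation of the new alkene with the ring should add to that, and the cis geometry should take some of it back.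

Now, how high is the saddle point? What follows is electronic energy at ωB97M-V/def2-TZVP on geometries from B3LYP-D3(BJ)/def2-SVP in the gas phase, with each barrier counted from the reactant at its lowest located minimum, wherever nothing else is named. The calculation gives a 35.0 kcal/mol barrier above the reactant at its lowest located minimum, in electronic energy at ωB97M-V/def2-TZVP//B3LYP-D3(BJ)/def2-SVP in the gas phase. The blind forecast of 31.0 kcal/mol for the barrier in electronic energy above the reactant at its lowest located minimum at ωB97M-V/def2-TZVP//B3LYP-D3(BJ)/def2-SVP in the gas phase turned out 4.0 kcal/mol too low.

What happens when you let the molecules vibrate? Zero-point energy is the vibrational energy that a molecule keeps even in its lowest vibrational state. With it included, you have a 33.8 kcal/mol barrier above the reactant at its lowest located minimum, in electronic energy with zero-point energy at ωB97M-V/def2-TZVP//B3LYP-D3(BJ)/def2-SVP in the gas phase. Next in line stands a 33.4 kcal/mol barrier above the reactant at its lowest located minimum, in enthalpy at ωB97M-V/def2-TZVP//B3LYP-D3(BJ)/def2-SVP in the gas phase. Then comes a 34.6 kcal/mol barrier above the reactant at its lowest located minimum, in free energy (harmonic, 1 atm) at ωB97M-V/def2-TZVP//B3LYP-D3(BJ)/def2-SVP in the gas phase.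

And the low vibrational modes? Their treatment brings you to a 34.3 kcal/mol barrier above the reactant at its lowest located minimum, in free energy (low modes after Grimme, 1 atm) at ωB97M-V/def2-TZVP//B3LYP-D3(BJ)/def2-SVP in the gas phase. What about the standard state? Changing it in the harmonic treatment leaves you with a 34.6 kcal/mol barrier above the reactant at its lowest located minimum, in free energy (harmonic, 1 M) at ωB97M-V/def2-TZVP//B3LYP-D3(BJ)/def2-SVP in the gas phase. Changing it in the low-mode treatment leaves you with a 34.3 kcal/mol barrier above the reactant at its lowest located minimum, in free energy (low modes after Grimme, 1 M) at ωB97M-V/def2-TZVP//B3LYP-D3(BJ)/def2-SVP in the gas phase.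

From where have you been counting? All of these barriers start at the reactant at its lowest located minimum. The path has a starting point of its own, and from there you count a 30.1 kcal/mol barrier above the minimum at the reactant end of the path, in electronic energy at ωB97M-V/def2-TZVP//B3LYP-D3(BJ)/def2-SVP in the gas phase.

Where does the step lead? The step has a -22.8 kcal/mol reaction energy between the minima at the two ends of the path, in electronic energy at ωB97M-V/def2-TZVP//B3LYP-D3(BJ)/def2-SVP in the gas phase. It shows a -23.3 kcal/mol reaction energy between the minima at the two ends of the path, in electronic energy at B3LYP-D3(BJ)/def2-SVP in the gas phase. It comes to a -20.1 kcal/mol reaction energy between the reactant and the product, each at its lowest located minimum, in electronic energy at ωB97M-V/def2-TZVP//B3LYP-D3(BJ)/def2-SVP in the gas phase. The blind forecast of -19.0 kcal/mol for the reaction energy in electronic energy between the reactant and the product, each at its lowest located minimum at ωB97M-V/def2-TZVP//B3LYP-D3(BJ)/def2-SVP in the gas phase turned out 1.1 kcal/mol too high, which counts as a hit.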